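`FC(F)[CH2:4][OH:8].C[C:2](C(F)F)=[O:7]`

Study notes on one saddle point and the many numbers it carries. Start with the atoms. C4 carries a difluoromethyl group, the hydroxyl oxygen O8 and the hydrogen H4, and H8 is bonded to O8. C2, in the other molecule, is a carbonyl carbon with a methyl group and a difluoromethyl group on it, and O7 is its oxygen. So both carbons have the same fluorinated group next to them, and only C2 has the methyl group.

The reaction as drawn: `FC(F)[CH2:4][OH:8].C[C:2](C(F)F)=[O:7]>>FC(F)[CH:4]=[O:8].C[C@H:2](C(F)F)[OH:7]`. Reading the two sides against each other, H4 moves from C4 to C2 and H8 moves from O8 to O7. H4-C4 and O8-H8 break, H4-C2 and H8-O7 form, C4-O8 rises to a double bond and C2-O7 drops to a single bond. The step drawn here, read from left to right, is an uncatalysed transfer of two hydrogens from an alcohol to a carbonyl group.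

How high is the barrier of this step? And how far does the quoted number depend on the kind of energy and on the level chosen?

For everything below, the level is ωB97M-V/def2-TZVP//B3LYP-D3(BJ)/def2-SVP in the gas phase, the energies are given in electronic energy and a barrier is counted from the separated molecules, unless something else is named. The bare number for this step is a barrier of 32.4 kcal/mol in electronic energy above the separated molecules at ωB97M-V/def2-TZVP//B3LYP-D3(BJ)/def2-SVP in the gas phase.

Now walk through the kinds of energy. Next comes a barrier of 29.3 kcal/mol in electronic energy with zero-point energy above the separated molecules at ωB97M-V/def2-TZVP//B3LYP-D3(BJ)/def2-SVP in the gas phase. The calculation then has a barrier of 28.5 kcal/mol in enthalpy above the separated molecules at ωB97M-V/def2-TZVP//B3LYP-D3(BJ)/def2-SVP in the gas phase. After that stands a barrier of 42.4 kcal/mol in free energy (harmonic, 1 atm) above the separated molecules at ωB97M-V/def2-TZVP//B3LYP-D3(BJ)/def2-SVP in the gas phase.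

The treatment of low modes after Grimme gives each vibration an entropy between that of a harmonic oscillator and that of a free rotor, nearer the rotor the softer the vibration, while zero-point energy and enthalpy stay harmonic. With that treatment the step has a barrier of 43.0 kcal/mol in free energy (low modes after Grimme, 1 atm) above the separated molecules at ωB97M-V/def2-TZVP//B3LYP-D3(BJ)/def2-SVP in the gas phase.

The standard state is the remaining switch. Changing it gives a barrier of 40.5 kcal/mol in free energy (harmonic, 1 M) above the separated molecules at ωB97M-V/def2-TZVP//B3LYP-D3(BJ)/def2-SVP in the gas phase. The same switch on the Grimme treatment gives a barrier of 41.1 kcal/mol in free energy (low modes after Grimme, 1 M) above the separated molecules at ωB97M-V/def2-TZVP//B3LYP-D3(BJ)/def2-SVP in the gas phase.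

The geometries' own level offers the same walk as shifts. At B3LYP-D3(BJ)/def2-SVP in the gas phase, electronic energy with zero-point energy in place of electronic energy lowers the barrier, counted from the separated molecules, by 3.1 kcal/mol; at B3LYP-D3(BJ)/def2-SVP in the gas phase, enthalpy in place of electronic energy lowers the barrier, counted from the separated molecules, by 3.9 kcal/mol. At B3LYP-D3(BJ)/def2-SVP in the gas phase, free energy (harmonic, 1 atm) in place of electronic energy raises the barrier, counted from the separated molecules, by 10.0 kcal/mol; at B3LYP-D3(BJ)/def2-SVP in the gas phase, free energy (low modes after Grimme, 1 atm) in place of electronic energy raises the barrier, counted from the separated molecules, by 10.6 kcal/mol. At B3LYP-D3(BJ)/def2-SVP in the gas phase, free energy (harmonic, 1 M) in place of electronic energy raises the barrier, counted from the separated molecules, by 8.1 kcal/mol; at B3LYP-D3(BJ)/def2-SVP in the gas phase, free energy (low modes after Grimme, 1 M) in place of electronic energy raises the barrier, counted from the separated molecules, by 8.7 kcal/mol.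

Now keep the structures and swap the level used for the energy: the barrier in electronic energy above the separated molecules in the gas phase, always with the saddle point and the minima on both sides as optimised at B3LYP-D3(BJ)/def2-SVP, comes to 21.9 kcal/mol at B3LYP-D3(BJ)/def2-SVP, 24.9 kcal/mol at B3LYP-D3(BJ)/6-31G(d), 25.7 kcal/mol at ωB97X-D/def2-SVP and 32.4 kcal/mol at ωB97M-V/def2-TZVP. Taken as a step away from the geometries' own level, from B3LYP-D3(BJ)/def2-SVP to B3LYP-D3(BJ)/6-31G(d)//B3LYP-D3(BJ)/def2-SVP the barrier, counted from the separated molecules, rises by 3.0 kcal/mol; both barriers are in electronic energy in the gas phase. Likewise, from B3LYP-D3(BJ)/def2-SVP to ωB97X-D/def2-SVP//B3LYP-D3(BJ)/def2-SVP the barrier, counted from the separated molecules, rises by 3.8 kcal/mol; both barriers are in electronic energy in the gas phase.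

That leaves the other end of the path, where the two products stand.

The step has a reaction energy of 10.1 kcal/mol in electronic energy between the minima at the two ends of the path at ωB97M-V/def2-TZVP//B3LYP-D3(BJ)/def2-SVP in the gas phase.

It also has a reaction energy of 11.2 kcal/mol in electronic energy between the minima at the two ends of the path at B3LYP-D3(BJ)/def2-SVP in the gas phase.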